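`CS(=O)(=O)[N:9]=[N+:3]=[N-:1].C[CH:8]=[CH2:7]`

Same in both reactions: the azide `CS(=O)(=O)[N:9]=[N+:3]=[N-:1]`, with N9 on the sulfonyl sulfur, N3 in the middle and N1 at the open end of the chain. Same too: the two alkene carbons, C7 and C8, and the two bonds that form, N9-C7 and N1-C8. These close a five-membered ring, and C7-C8 drops to a single bond, as does N9-N3. Drawn out for the methyl case: `CS(=O)(=O)[N:9]=[N+:3]=[N-:1].C[CH:8]=[CH2:7]>>CS(=O)(=O)[N:9]1[N:3]=[N:1][C@H:8](C)[CH2:7]1`.

The one change is the group on C8: methyl in `C[CH:8]=[CH2:7]`, trifluoroacetyl in `O=C(C(F)(F)F)[CH:8]=[CH2:7]`. C8 is itself an atom that gains a bond. C7 stays a bare methylene end in both partners. Questions to keep in mind: what does the swap do to the barrier? Does it touch only the bond at C8, or N9-C7 as well? Where does each step end?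

Barrier comes first, and for the energies, here the level is ωB97M-V/def2-TZVP//B3LYP-D3(BJ)/def2-SVP in the gas phase, energies are told in electronic energy and a barrier is measured from the separated molecules, save where something else is named. In the calculation, going from the methyl member to the trifluoroacetyl member lowers the barrier in electronic energy above the separated molecules at ωB97M-V/def2-TZVP//B3LYP-D3(BJ)/def2-SVP in the gas phase by 4.5 kcal/mol, from 19.4 kcal/mol to 14.9 kcal/mol.

Now the transition states. In each, the reacting atoms form a ring of five atoms, and the trifluoroacetyl one is s-cis, with the carbonyl oxygen on the same side of its bond to C8 as the double bond C7-C8. Start at the carbon that carries the change: how long is N1-C8 in the optimised structures? There, N1-C8 at the transition state of the trifluoroacetyl member, 2.32 Å, is longer than that bond at the transition state of the methyl member, 2.15 Å. Then the methylene end, where N9-C7 at the transition state of the trifluoroacetyl member, 1.97 Å, is shorter than that bond at the transition state of the methyl member, 2.18 Å.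

Next, the two distances inside each structure, methyl member to begin with: N9-C7 at the transition state of the methyl member, 2.18 Å, and N1-C8, 2.15 Å, are about the same. For the other member, N1-C8 at the transition state of the trifluoroacetyl member, 2.32 Å, is longer than N9-C7, 1.97 Å.

Distances are one view of this; bond orders are another, and the bond orders are of Wiberg's kind, in the IAO basis, at B3LYP-D3(BJ)/def2-SVP. How far has each new bond come at C8? On this count, the share of its change in bond order that N1-C8 has made at the transition state of the trifluoroacetyl member, 29%, is smaller than that at the transition state of the methyl member, 36%. Then the methylene end, where the share of its change in bond order that N9-C7 has made at the transition state of the methyl member, 33%, is smaller than that at the transition state of the trifluoroacetyl member, 46%. As for the place of these saddle points on the path, the transition state is early in both members.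

Where does each step end? The products are `C[C@@H:8]1[CH2:7][N:9](S(C)(=O)=O)[N:3]=[N:1]1` and `CS(=O)(=O)[N:9]1[CH2:7][C@H:8](C(=O)C(F)(F)F)[N:1]=[N:3]1`, each with the five-membered ring and the varied group still on C8. Computed for the step from end to end, the reaction energy in electronic energy between the separate, relaxed molecules of the two sides at ωB97M-V/def2-TZVP//B3LYP-D3(BJ)/def2-SVP in the gas phase for the methyl member, -31.4 kcal/mol, is lower than that for the trifluoroacetyl member, -24.3 kcal/mol.

A second pair of barriers belongs in these notes: the barrier in electronic energy above the separated molecules at B3LYP-D3(BJ)/def2-SVP in the gas phase for the trifluoroacetyl member, 7.3 kcal/mol, is lower than that for the methyl member, 12.7 kcal/mol.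

And the N1-C8 distance at the transition state: how does it go with the barrier in this pair?

In this pair the lower barrier in electronic energy above the separated molecules at ωB97M-V/def2-TZVP//B3LYP-D3(BJ)/def2-SVP in the gas phase goes with the longer N1-C8 distance at the transition state.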